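Let us put the step on the board: `C[CH2:5][OH:9].CC(=O)OC[C:2](C(F)(F)F)=[O:3]>>C[CH:5]=[O:9].CC(=O)OC[C@H:2](C(F)(F)F)[OH:3]`. Four bonds to hydrogen change: H5-C5 and O9-H9 break, H5-C2 and H9-O3 form. H5 leaves C5 and arrives on C2, and H9 leaves O9 and arrives on O3. As drawn, C5-O9 rises to a double bond and C2-O3 drops to a single bond. C5 ends up in the small aldehyde, and C2, which carries the trifluoromethyl group and the methylene end of the ester, ends up as a new stereocentre with a hydroxyl group on it.

As drawn, from left to right, this step is an uncatalysed transfer of two hydrogens from an alcohol to a carbonyl group.

Two molecules go in, two come out, and the step passes over one saddle point. So what do we mean when we say the barrier of this step? How high is it? From which zero do we count it? Does the figure move when the same structures meet another level of theory, and when a continuum surrounds them?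

Let us fix our terms: unless the sentence names something else, read every energy as electronic energy at ωB97M-V/def2-TZVP on geometries from B3LYP-D3(BJ)/def2-SVP in the gas phase and every barrier as measured from the separated molecules. With that agreed, the climb to the saddle point comes out as a barrier that comes to 23.9 kcal/mol in electronic energy above the separated molecules at ωB97M-V/def2-TZVP//B3LYP-D3(BJ)/def2-SVP in the gas phase. Two partners can also be counted from the complex they form. Starting there, the calculation has a barrier that comes to 31.8 kcal/mol in electronic energy above the complex of the two partners at ωB97M-V/def2-TZVP//B3LYP-D3(BJ)/def2-SVP in the gas phase. That is one saddle point with two correct numbers.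

Now let us turn to the level on which the geometries were optimised, where the gap between the two zeros can be read directly. On the board goes a barrier that comes to 13.2 kcal/mol in electronic energy above the separated molecules at B3LYP-D3(BJ)/def2-SVP in the gas phase. Counted from the complex of the two partners the barrier in electronic energy at B3LYP-D3(BJ)/def2-SVP in the gas phase is 13.0 kcal/mol higher than counted from the separated molecules. The depth of the complex is no sharp number here: in a double-zeta basis close partners borrow each other's basis functions, and that lowers both the complex and the transition state by a few kcal/mol against the separated molecules.

Next we hold the structures fixed and change the method of the single-point energy. One set of structures, the saddle point and the minima on both sides as optimised at B3LYP-D3(BJ)/def2-SVP, gives a barrier in electronic energy above the separated molecules in the gas phase of 13.2 kcal/mol at B3LYP-D3(BJ)/def2-SVP, 16.5 kcal/mol at B3LYP-D3(BJ)/6-31G(d), 11.7 kcal/mol at PBE0-D3(BJ)/def2-SVP, 17.2 kcal/mol at ωB97X-D/def2-SVP and 23.9 kcal/mol at ωB97M-V/def2-TZVP. Each entry has its own shift against the level of the geometry, so we go through them one at a time. We keep the functional and change the basis set. Set against B3LYP-D3(BJ)/def2-SVP, B3LYP-D3(BJ)/6-31G(d)//B3LYP-D3(BJ)/def2-SVP raises the barrier, counted from the separated molecules, by 3.3 kcal/mol; both barriers are in electronic energy in the gas phase. We keep the basis set and change the functional. Set against B3LYP-D3(BJ)/def2-SVP, PBE0-D3(BJ)/def2-SVP//B3LYP-D3(BJ)/def2-SVP lowers the barrier, counted from the separated molecules, by 1.5 kcal/mol; both barriers are in electronic energy in the gas phase. There is one further functional on that basis. Set against B3LYP-D3(BJ)/def2-SVP, ωB97X-D/def2-SVP//B3LYP-D3(BJ)/def2-SVP raises the barrier, counted from the separated molecules, by 4.0 kcal/mol; both barriers are in electronic energy in the gas phase.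

Last comes the medium. We wrap a continuum round the structures and take the first solvent with two models. Going from the gas phase to a conductor-like polarizable continuum model of acetonitrile at B3LYP-D3(BJ)/def2-SVP, in electronic energy, raises the barrier, counted from the separated molecules, by 3.5 kcal/mol, and going from the gas phase to the SMD (solvation model based on density) continuum model of acetonitrile at B3LYP-D3(BJ)/def2-SVP, in electronic energy, raises the barrier, counted from the separated molecules, by 3.0 kcal/mol. The second solvent also comes with two models. Going from the gas phase to a conductor-like polarizable continuum model of toluene at B3LYP-D3(BJ)/def2-SVP, in electronic energy, raises the barrier, counted from the separated molecules, by 2.0 kcal/mol, and going from the gas phase to the SMD (solvation model based on density) continuum model of toluene at B3LYP-D3(BJ)/def2-SVP, in electronic energy, raises the barrier, counted from the separated molecules, by 1.8 kcal/mol.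

Where does the step lead? We come to the other end of the path, where the former H9 sits on O3 and the former H5 on C2. The path closes with a reaction energy that comes to -9.2 kcal/mol in electronic energy between the minima at the two ends of the path at ωB97M-V/def2-TZVP//B3LYP-D3(BJ)/def2-SVP in the gas phase. It also carries a reaction energy that comes to -8.8 kcal/mol in electronic energy between the minima at the two ends of the path at B3LYP-D3(BJ)/def2-SVP in the gas phase.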